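The bonds to be made and broken can be read from the reaction `COC(=O)[c:5]1c(=O)o[cH:7][cH:8][cH:6]1.c1csc([CH:3]=[CH2:1])c1>>COC(=O)[C@:5]12C(=O)O[C@H:7]([CH:8]=[CH:6]1)[C@@H:3](c1cccs1)[CH2:1]2`. As drawn, from left to right, this step is a Diels-Alder reaction of a 2-pyrone with an alkene. Two bonds form, C5-C1 and C7-C3, and no bond breaks outright; the other changes are changes of bond order. The first molecule is a six-membered lactone with one ring oxygen. A methyl ester group stands on C5, the ring carbon next to the lactone carbonyl carbon, and C7 is bonded to the ring oxygen. Drawn with localised double bonds, the ring holds C5-C6 and C8-C7 as double bonds, joined through a single bond C6-C8, so C5 and C7 are the two ends of a four-carbon unit. The second molecule is vinylthiophene: C3 is the vinyl carbon that bears the thiophene ring, at a ring carbon next to sulfur, and C1 is the methylene end. On the product side, C5-C6 and C8-C7 each drop to a single bond, C6-C8 rises to a double bond, and C1-C3 drops to a single bond. Two molecules have become one bicyclic lactone. C5 and C7 are its bridgeheads, linked by three bridges: the carbonyl carbon with the ring oxygen, the alkene unit C6-C8, and the two-carbon bridge C1-C3. The product as drawn has stereocentres at C5, C7 and C3. Each reaction energy is the difference between the separate, relaxed molecules of the two sides: what the product side has, less what the reactant side has; the level is B3LYP-D3(BJ)/def2-SVP in the gas phase, for geometries and harmonic frequencies too; in this class two molecules become one; free energies are for ideal gases at 298.15 K, each species at 1 atm. This step has an electronic reaction energy of -22.4 kcal/mol; in free energy it stands at -3.6 kcal/mol: a correction of +18.8 kcal/mol. By itself the entropy term is +15.5 kcal/mol: of two molecules' translation and rotation only one molecule's is left in the product; beside the entropy term stands +3.3 kcal/mol of zero-point energy and thermal enthalpy. Over all 22,021 computed steps in which two molecules become one, whatever their class, none larger than 28 non-hydrogen atoms, around a median of +18.1 kcal/mol, four in five of the corrections lie from +16.1 kcal/mol to +19.7 kcal/mol; so a step of no known class is estimated by its electronic reaction energy plus 18.1 kcal/mol, with 2.0 kcal/mol as the margin. That margin comes from the classes counted, most of them cycloadditions, and does not hold for every class: many steps that join two molecules add only about 15 kcal/mol. In this class by itself 317 steps are counted: a median correction of +18.8 kcal/mol, with four in five from +18.1 kcal/mol to +19.5 kcal/mol; the step told here stands inside that range. For a further step of the class: add 18.8 kcal/mol to its electronic reaction energy to obtain the one in free energy; margin 0.7 kcal/mol (how far that range reaches from its median); it is the correction's spread that the margin measures: how accurate the reaction energy is at this level is another matter. Here the rule by the count of molecules yields -4.3 kcal/mol and the calculation -3.6 kcal/mol: a gap of 0.7 kcal/mol, inside that rule's margin of 2.0 kcal/mol. The class's rule on this step: -22.4 kcal/mol plus 18.8 kcal/mol gives -3.6 kcal/mol, which is the computed value to the tenth; the nearer estimate is the class's.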